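Let us begin with what the drawing gives us. The first molecule, `[cH:10]1[n:6][n:3][c:7](C2OCCO2)[n:11][n:4]1`, is a six-membered ring of four nitrogens and two carbons; C7 bears a five-membered ring with two oxygens, and C10 bears a hydrogen. The second, `[CH:2]#[C:8]OC`, has a carbon-carbon triple bond, with a methoxy group on C8 and a hydrogen on C2. We write the whole step on the board: `C1COC([c:7]2[n:3][n:6][cH:10][n:4][n:11]2)O1.CO[C:8]#[CH:2]>>CO[C:8]1=[CH:2][C@@H:10]2[N:6]=[N:3][C@@:7]1(C1OCCO1)[N:11]=[N:4]2`. As drawn, from left to right, this step is a Diels-Alder reaction of an azine with an alkyne. Two bonds form, C10-C2 and C7-C8, and both N6-N3 and N4-N11 rise to a double bond. C2-C8 is drawn double in the product, and the methoxy group stays on C8.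

How high should the climb be, before any energy goes on the board? The forecaster reasoned that the ring with its four nitrogens would be strongly electron poor, with a low-lying empty orbital. It reasoned that the methoxy group would donate into the triple bond and make the alkyne electron rich. The forecaster argued that alkynes would be somewhat more sluggish than alkenes, since bending the linear unit should cost more distortion. And the balance of the step? The forecaster reasoned that two sigma bonds would be gained for one pi bond of the alkyne and a weakly stabilising ring delocalisation. It expected the bicyclic product with its two azo units to give back some of that gain, and the overall balance should still lie clearly downhill.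

Now we turn to the calculation: the level is ωB97M-V/def2-TZVP//B3LYP-D3(BJ)/def2-SVP in the gas phase, the energies are given in electronic energy and a barrier is counted from the separated molecules, unless something else is named. On that footing the calculation finds a barrier that comes to 16.2 kcal/mol above the separated molecules, in electronic energy at ωB97M-V/def2-TZVP//B3LYP-D3(BJ)/def2-SVP in the gas phase. The blind forecast of 19.0 kcal/mol for the barrier in electronic energy above the separated molecules at ωB97M-V/def2-TZVP//B3LYP-D3(BJ)/def2-SVP in the gas phase came out 2.8 kcal/mol too high.

The count can start elsewhere. That second start brings a barrier that comes to 22.3 kcal/mol above the complex of the two partners, in electronic energy at ωB97M-V/def2-TZVP//B3LYP-D3(BJ)/def2-SVP in the gas phase. The geometry's own level has the same pair of zeros to compare. Counted from the complex of the two partners the barrier in electronic energy at B3LYP-D3(BJ)/def2-SVP in the gas phase is 8.8 kcal/mol higher than counted from the separated molecules. The depth of the complex is no sharp number here: in a double-zeta basis close partners borrow each other's basis functions, and that lowers both the complex and the transition state by a few kcal/mol against the separated molecules.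

Now we hold the structures still and change the level. With the saddle point and the minima on both sides kept as optimised at B3LYP-D3(BJ)/def2-SVP, the barrier in electronic energy above the separated molecules in the gas phase comes to 9.9 kcal/mol at B3LYP-D3(BJ)/def2-SVP, 16.7 kcal/mol at M06-2X/def2-TZVP, 11.1 kcal/mol at PBE0-D3(BJ)/def2-TZVP, 14.0 kcal/mol at ωB97X-D/def2-SVP and 16.2 kcal/mol at ωB97M-V/def2-TZVP. We take the shifts one at a time against the geometry's own level. In electronic energy in the gas phase, the change from B3LYP-D3(BJ)/def2-SVP to PBE0-D3(BJ)/def2-TZVP//B3LYP-D3(BJ)/def2-SVP raises the barrier, counted from the separated molecules, by 1.2 kcal/mol. Moving on, in electronic energy in the gas phase, the change from B3LYP-D3(BJ)/def2-SVP to ωB97X-D/def2-SVP//B3LYP-D3(BJ)/def2-SVP raises the barrier, counted from the separated molecules, by 4.1 kcal/mol. Lastly, in electronic energy in the gas phase, the change from B3LYP-D3(BJ)/def2-SVP to M06-2X/def2-TZVP//B3LYP-D3(BJ)/def2-SVP raises the barrier, counted from the separated molecules, by 6.8 kcal/mol.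

The medium comes at the end of this list. Going from the gas phase to a conductor-like polarizable continuum model of acetonitrile at B3LYP-D3(BJ)/def2-SVP, in electronic energy, moves the barrier, counted from the separated molecules, by 0.2 kcal/mol: the two values count as about the same. The other model of that solvent is next: going from the gas phase to the SMD (solvation model based on density) continuum model of acetonitrile at B3LYP-D3(BJ)/def2-SVP, in electronic energy, raises the barrier, counted from the separated molecules, by 1.2 kcal/mol. Then we take the second solvent: going from the gas phase to a conductor-like polarizable continuum model of toluene at B3LYP-D3(BJ)/def2-SVP, in electronic energy, moves the barrier, counted from the separated molecules, by 0.1 kcal/mol: the two values count as about the same. And finally, going from the gas phase to the SMD (solvation model based on density) continuum model of toluene at B3LYP-D3(BJ)/def2-SVP, in electronic energy, raises the barrier, counted from the separated molecules, by 2.2 kcal/mol.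

Where does the step lead? The path ends with a -39.8 kcal/mol reaction energy between the minima at the two ends of the path, in electronic energy at ωB97M-V/def2-TZVP//B3LYP-D3(BJ)/def2-SVP in the gas phase. We also note a -37.3 kcal/mol reaction energy between the minima at the two ends of the path, in electronic energy at B3LYP-D3(BJ)/def2-SVP in the gas phase. The two sides show a -49.1 kcal/mol reaction energy between the separate, relaxed molecules of the two sides, in electronic energy at ωB97M-V/def2-TZVP//B3LYP-D3(BJ)/def2-SVP in the gas phase. The blind forecast of -28.0 kcal/mol for the reaction energy in electronic energy between the separate, relaxed molecules of the two sides at ωB97M-V/def2-TZVP//B3LYP-D3(BJ)/def2-SVP in the gas phase came out 21.1 kcal/mol too high.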